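`CC(C)/[CH:3]=[S+:9]/[O-:7].CN(C)C(=O)[C:8]#[CH:2]`

Two bonds have to be made, C3-C8 and O7-C2, in the step drawn as `CC(C)/[CH:3]=[S+:9]/[O-:7].CN(C)C(=O)[C:8]#[CH:2]>>CC(C)[C@H:3]1[S:9][O:7][CH:2]=[C:8]1C(=O)N(C)C`. Nothing has to be broken outright as drawn: C3-S9 drops to a single bond, and C8-C2 goes from a triple to a double bond. The sulfine `CC(C)/[CH:3]=[S+:9]/[O-:7]` holds the chain C3, S9, O7, with the positive formal charge on S9, the negative one on O7, and an isopropyl group and a hydrogen on C3. The alkyne `CN(C)C(=O)[C:8]#[CH:2]` carries the dimethylamide group on C8 and a hydrogen on C2. In `CC(C)[C@H:3]1[S:9][O:7][CH:2]=[C:8]1C(=O)N(C)C` the five atoms C3, S9, O7, C2 and C8 make up a ring. There C3 is bonded to S9 and C8, O7 to S9 and C2, and C2 and C8 are joined by a double bond; the drawn product carries no formal charge. S9 stands between C3 and O7 in both the sulfine and the ring. The carbonyl carbon of the amide stays attached to C8 in both drawings.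

As drawn, from left to right, this step is a 1,3-dipolar cycloaddition of a sulfine (a thiocarbonyl oxide) to an alkyne.

From the drawing alone, the height of the barrier, the place of the transition state and the relation between the two new bonds stay open. For what comes next, unless something else is named, an energy here is an electronic energy at B3LYP-D3(BJ)/def2-SVP in the gas phase, and a barrier is counted from the complex of the two partners. Likewise, bond orders are Wiberg bond orders in the IAO basis and charges are IAO charges.

Along the path, the atoms to watch are C3 with C8 and O7 with C2. At 2% of the stretch of the path in which the bonds change the electronic energy at B3LYP-D3(BJ)/def2-SVP in the gas phase is 6.4 kcal/mol above the complex of the two partners, with C3-C8 at 2.72 Å (bond order 0.05), O7-C2 at 2.42 Å (0.09).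

How high is the climb from the complex? The climb comes out as a barrier of 14.7 kcal/mol in electronic energy above the complex of the two partners at B3LYP-D3(BJ)/def2-SVP in the gas phase. Beside it stands a barrier of 22.6 kcal/mol in electronic energy above the complex of the two partners at ωB97M-V/def2-TZVP//B3LYP-D3(BJ)/def2-SVP in the gas phase.

Where on the path does the transition state lie? The transition state lies at 35% of the stretch of the path in which the bonds change. Judged by how far the bond changes have come, the transition state is early.

Do C3-C8 and O7-C2 change together or one after the other? Along the path the bonds change in one stage. C3-C8 is half changed at 49% of the stretch of the path in which the bonds change, and O7-C2 is half changed at 46% of that stretch.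

The same two pairs of atoms, C3 with C8 and O7 with C2, come up again at a second point. At 75% of the stretch of the path in which the bonds change the electronic energy at B3LYP-D3(BJ)/def2-SVP in the gas phase is 23.8 kcal/mol below the complex of the two partners, with C3-C8 at 1.85 Å (bond order 0.83), O7-C2 at 1.46 Å (0.98). At 75% of that stretch the path is not yet at its end: the energy there lies 35.5 kcal/mol above the minimum at the product end of the path. For the step as drawn, the calculation finds a reaction energy in electronic energy between the minima at the two ends of the path at B3LYP-D3(BJ)/def2-SVP in the gas phase that comes to -59.3 kcal/mol. The def2-SVP basis is too small for the bonds of oxidised sulfur. B3LYP-D3(BJ)/def2-SVP puts this step's reaction energy too low: on the same geometries ωB97M-V/def2-TZVP gives -49.4 kcal/mol.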